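How much does the barrier of this step depend on the level of theory I read it at?

Let us begin with the drawn structures and leave the numbers for later: `CC[c:8]1o[cH:1][cH:3][cH:7]1.COC(=O)OC[CH:2]=[O:6]>>CC[C@:8]12O[C@H:1]([CH:3]=[CH:7]1)[C@H:2](COC(=O)OC)[O:6]2`

On the left stands a five-membered ring of four carbons and one oxygen. C8 and C1 are the two ring carbons bonded to that oxygen. C8 carries an ethyl group, C1 carries a hydrogen, and C3 and C7 lie between them on the far side of the ring. The second molecule has its reacting atoms in an aldehyde group: C2 is doubly bonded to O6 and also carries a hydrogen and a methylene end. That methylene end leads through an oxygen to a carbonate group with a methoxy end.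

Compare the two sides of the drawing. Two bonds form, C1-C2 and C8-O6. C2-O6 drops to a single bond. C1-C3 and C7-C8 drop to single bonds, and C3-C7 rises to a double bond. In the product, C8 carries the ethyl group and is bonded to both the old ring oxygen and O6.

As drawn, from left to right, this step is a hetero-Diels-Alder reaction of a diene with a heterodienophile.

At the saddle point the reacting atoms form a ring of six atoms, and its shape is endo. Two things are open now. How far does each level stand from the level of the geometry? And how high is the barrier at each of them?

Here the level is B3LYP-D3(BJ)/def2-SVP in the gas phase, energies are told in electronic energy and a barrier is measured from the separated molecules, save where something else is named. The saddle point and the minima on both sides were optimised at B3LYP-D3(BJ)/def2-SVP, and every other level here is a single point on those geometries.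

Start with the level that differs from the reference in its basis set alone. With B3LYP-D3(BJ)/def2-SVP as the reference, B3LYP-D3(BJ)/def2-TZVP//B3LYP-D3(BJ)/def2-SVP gives a barrier, counted from the separated molecules, that is 3.6 kcal/mol higher, in electronic energy in the gas phase. The next level keeps that basis set and has a different functional. With B3LYP-D3(BJ)/def2-SVP as the reference, M06-2X/def2-TZVP//B3LYP-D3(BJ)/def2-SVP gives a barrier, counted from the separated molecules, that is 3.5 kcal/mol higher, in electronic energy in the gas phase. The last one has that basis set again, with a third functional. With B3LYP-D3(BJ)/def2-SVP as the reference, ωB97M-V/def2-TZVP//B3LYP-D3(BJ)/def2-SVP gives a barrier, counted from the separated molecules, that is 2.1 kcal/mol higher, in electronic energy in the gas phase.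

Now the barriers themselves, in the same order of levels, with the reference in front. One set of structures, the saddle point and the minima on both sides as optimised at B3LYP-D3(BJ)/def2-SVP, gives a barrier in electronic energy above the separated molecules in the gas phase of 16.3 kcal/mol at B3LYP-D3(BJ)/def2-SVP, 19.9 kcal/mol at B3LYP-D3(BJ)/def2-TZVP, 19.8 kcal/mol at M06-2X/def2-TZVP and 18.4 kcal/mol at ωB97M-V/def2-TZVP.

What about the energy between the two sides of the drawing, taken in the same order? The reference level opens with a 0.0 kcal/mol reaction energy in electronic energy between the separate, relaxed molecules of the two sides at B3LYP-D3(BJ)/def2-SVP in the gas phase. Next comes a 5.6 kcal/mol reaction energy in electronic energy between the separate, relaxed molecules of the two sides at B3LYP-D3(BJ)/def2-TZVP//B3LYP-D3(BJ)/def2-SVP in the gas phase. The third entry is a -1.8 kcal/mol reaction energy in electronic energy between the separate, relaxed molecules of the two sides at M06-2X/def2-TZVP//B3LYP-D3(BJ)/def2-SVP in the gas phase. The list closes with a -3.7 kcal/mol reaction energy in electronic energy between the separate, relaxed molecules of the two sides at ωB97M-V/def2-TZVP//B3LYP-D3(BJ)/def2-SVP in the gas phase.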